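The bonds to be made in `CC(C)C[C:6](=[O:5])[CH:7]=[C:9]=[O:1].CO[C:4]#[CH:8]>>CO[c:4]1[c:9](=[O:1])[cH:7][c:6](CC(C)C)[o:5][cH:8]1` are O5-C8 and C9-C4. The step drawn here, read from left to right, is a [4+2] cycloaddition of an alpha-oxoketene with an alkyne to a 4H-pyran-4-one. The left side holds two molecules. One is a ketene whose C7 carries one hydrogen and an acyl group: C6 is a ketone carbon, double-bonded to O5 and bearing an isobutyl chain through its methylene end, while C9 is the ketene carbon, double-bonded to both C7 and O1. The other is methoxyacetylene, a terminal alkyne in which C4 bears the methoxy oxygen and C8 bears one hydrogen. The right side holds a single molecule with a six-membered ring. In it, O5 is the ring oxygen, bonded to C6 and C8, and C9 is a ring ketone carbon, bonded to C7 and C4 and double-bonded to O1. No bond breaks. O5-C6 drops to a single bond, C7-C9 drops to a single bond, and C6-C7 rises to a double bond. C8-C4, a triple bond on the left, is a double bond on the right. All energies are electronic energies in the gas phase; both levels are run on one set of geometries, from B3LYP-D3(BJ)/def2-SVP; by reaction energy is meant the difference between the separate, relaxed molecules of the two sides. The reaction energy of this step is -60.6 kcal/mol at B3LYP/def2-SVP, -66.9 kcal/mol at B3LYP-D3(BJ)/def2-SVP: a shift of -6.3 kcal/mol. Among the 277 steps counted for this class, the shift has its median at -6.0 kcal/mol; -7.2 kcal/mol to -4.8 kcal/mol holds eight of ten; this step is among those counted and lies inside that span. For a further step in this class, the reaction energy at B3LYP-D3(BJ)/def2-SVP is estimated as the one at B3LYP/def2-SVP less 6.0 kcal/mol, usually to within 1.2 kcal/mol, that span's farthest reach from its median; it is the shift's spread that the margin measures: how near either level comes to the true value is another matter. Applied to this step, the rule turns -60.6 kcal/mol into -66.6 kcal/mol (less 6.0 kcal/mol), against -66.9 kcal/mol at B3LYP-D3(BJ)/def2-SVP, a gap of 0.3 kcal/mol, inside the margin.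

How often such an estimate holds was counted on some computed cases of the class; for further cases it may hold less often.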